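Bromo member: `C[C:10](C)=[CH:4]Br.C1CC1[C:8](=[O:7])[O:5][OH:6]>>C[C:10]1(C)[C@@H:4](Br)[O:6]1.C1CC1[C:8]([OH:7])=[O:5]`

Cyanomethyl member: `C[C:10](C)=[CH:4]CC#N.C1CC1[C:8](=[O:7])[O:5][OH:6]>>C[C:10]1(C)[C@H:4](CC#N)[O:6]1.C1CC1[C:8]([OH:7])=[O:5]`

Taken from left to right as drawn, each of the two reactions is an epoxidation of an alkene by a peracid (the Prilezhaev reaction).

Same in both reactions: one molecule on the left-hand side is a peracid with a cyclopropane ring on C8, and the right-hand side has the matching carboxylic acid, with the former H6 now on O7. The other left-hand molecule is an alkene with a C10-C4 double bond and two methyl groups on C10. On the right-hand side it has become an epoxide, a three-membered ring of C10, C4 and O6. New on the right-hand side, for both members: the bonds C10-O6, C4-O6 and H6-O7. Gone from the left-hand side: O6-H6 and O6-O5. C10-C4 drops to a single bond, O5-C8 rises to a double bond, and C8-O7 drops to a single bond.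

The one changed group sits on C4, an atom whose bonds change, on both sides of each reaction. In the bromo member it is a bromine atom, bonded directly to C4 of the alkene and then to C4 of the epoxide ring. In the cyanomethyl member a methylene carbon is bonded to C4 in the same two places. The cyano group is attached to that methylene carbon, and to no reacting atom.

Only the level changes; the reaction energies stay electronic and in the gas phase; both reaction energies are defined alike: the difference between the separate, relaxed molecules of the two sides, with the left-hand side subtracted; which member has the lower, that is the more negative, reaction energy is said only for differences above 1.0 kcal/mol; the same structures, those optimised at B3LYP-D3(BJ)/def2-SVP, are used at both levels.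

At B3LYP-D3(BJ)/def2-SVP the bromo member shows a reaction energy of -50.3 kcal/mol, the cyanomethyl member one of -51.6 kcal/mol, so that the cyanomethyl member lies 1.3 kcal/mol lower.

The bromo member's reaction energy at B3LYP-D3(BJ)/def2-TZVP amounts to -47.7 kcal/mol, the cyanomethyl member's to -48.6 kcal/mol: a difference of 0.9 kcal/mol, too close to call.

Run the cyanomethyl member's reaction forwards and the bromo member's backwards, on paper: the energy of that exchange is the cyanomethyl member's reaction energy less the bromo member's.

From B3LYP-D3(BJ)/def2-SVP to B3LYP-D3(BJ)/def2-TZVP, +2.6 kcal/mol is the shift of the bromo member's reaction energy and +3.0 kcal/mol that of the cyanomethyl member's; with its sign, the difference is -1.3 kcal/mol before and -0.9 kcal/mol after the change, 0.4 kcal/mol apart.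

For this class the count runs over 756 pairs, which draw on 492 reactions: signs aside, the median is 2.8 kcal/mol for a reaction energy's shift and 0.2 kcal/mol for a difference's change, and 0.5 kcal/mol bounds the change in eight pairs out of ten; for the 418 pairs that can be ranked at B3LYP-D3(BJ)/def2-SVP, the ranking at B3LYP-D3(BJ)/def2-TZVP is the same in 401, reversed in none and too close to call in 17; the pairs counted for the class include this pair.

For one more pair from the class, the difference at B3LYP-D3(BJ)/def2-SVP is kept as the estimate at B3LYP-D3(BJ)/def2-TZVP, with 0.5 kcal/mol either way covering eight cases out of ten; of the 418 ranked pairs the ranking survives in 401; one reaction energy alone shifts by 2.8 kcal/mol in the median, at least double the 0.2 kcal/mol of a difference; whether either level is right in itself, these counts do not say.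

Carried over unchanged, this pair's difference would be off by 0.4 kcal/mol, within the 0.5 kcal/mol allowed; the cyanomethyl member lies lower at B3LYP-D3(BJ)/def2-SVP, while at B3LYP-D3(BJ)/def2-TZVP no lower member can be named.

How often such an estimate holds was counted on some computed cases of the class; for further cases it may hold less often.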